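The bonds to settle in `C[S@:3](=[O:5])[CH2:1][CH2:4]c1ccccn1>>C[S:3][OH:5].c1ccc([CH:4]=[CH2:1])nc1` are these: H4-O5 forms, H4-C4 and C1-S3 break, and C4-C1 rises to a double bond.

As drawn, from left to right, this step is a sulfoxide syn elimination.

The reactant is a single neutral molecule, a sulfoxide. S3 carries a methyl group, the oxygen O5 through a drawn double bond, and the methylene carbon C1. The sulfur is a stereocentre as drawn, with its configuration specified in the structure. C1 is bonded to C4, which is another methylene carbon, and H4 is one of the two hydrogens on C4. C4 also carries a pyridine ring, a six-membered ring of five carbons and one nitrogen, attached through the ring carbon next to the nitrogen. That nitrogen has no label and none of its bonds change. The same goes for every other ring bond, for the bond from C4 to the ring and for the bond from S3 to the methyl group. Every change sits along the chain of O5, S3, C1 and C4, and on H4. C1 keeps both its hydrogens, and C4 keeps the one that is not H4. No formal charge is drawn on any atom, on either side of the arrow.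

Two molecules stand on the right. One is methanesulfenic acid: new in it is the H4-O5 bond, and S3 now bears the methyl group and O5, each by a single bond. The other is a vinylpyridine: new in it is the double bond between C4 and C1, with C4 now bearing one hydrogen and the ring.

Both barriers count from the reactant at its lowest located minimum, at B3LYP-D3(BJ)/def2-SVP in the gas phase, with geometries and harmonic frequencies of that level; in this class one molecule passes through the saddle point.

Vibrations keep half a quantum each even at absolute zero: the zero-point energy; its change on the way to the saddle point goes into the barrier.

This reaction's barrier: 21.6 kcal/mol in electronic energy, 17.6 kcal/mol with zero-point energy; the correction is -4.0 kcal/mol.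

Four in five of 66 counted reactions of the class show a correction from -4.3 kcal/mol to -3.6 kcal/mol, median -4.0 kcal/mol.

Among these reactions a correction of -4.0 kcal/mol brought the electronic barrier to the one with zero-point energy, within a margin of 0.4 kcal/mol, in at least four cases in five.

For this reaction the median correction gives 17.6 kcal/mol, the computed barrier 17.6 kcal/mol: a gap of 0.0 kcal/mol, inside the margin. Oxidised sulfur needs a larger basis than def2-SVP. With the geometries unchanged, a better level, ωB97M-V/def2-TZVP, gives this step an electronic barrier of 32.3 kcal/mol.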